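Bonds to account for in `COC(=O)[C:5]1=[CH:1][C@@H:8]2[C@@H](CO)[C@H](C)[C@H:2]1[O:6][C:9]2=O>>COC(=O)[C:5]1=[CH:2][C@@H](C)[C@H](CO)[CH:8]=[CH:1]1.O=[C:9]=[O:6]`: C8-C9 and C2-O6 break, and no two atoms that start apart end up joined. The reactant is a lactone built on a carbocycle, and it carries three substituents besides the lactone link. It holds a six-membered carbon ring. Going round that ring: C5, C1, C8, a carbon with a hydroxymethyl group, a carbon with a methyl group, C2, and back to C5. C1 and C5 share the ring's one double bond. C5 carries the methyl ester group, and C1 carries one hydrogen. C8 and C2 each carry one hydrogen as well, and they are also linked outside the ring: C2 holds O6, O6 holds C9, and C9, a carbonyl carbon, is attached to C8. The link between them leaves as carbon dioxide, with O6-C9 rising to a double bond beside the carbonyl that C9 already has. In the ring, C8-C1 rises to a double bond, C5-C2 rises to a double bond, and C1-C5 drops to a single bond. The organic product is a six-membered carbon ring with two double bonds. C8 and C2 are now alkene carbons with one hydrogen each.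

For this reaction's class there is a card (the numbers of one class's reactions, counted together), made from 30 reactions that we computed ourselves; as drawn, each is a retro-Diels-Alder loss of carbon dioxide from the bicyclic adduct of a 2-pyrone and an alkene; they all start from the adduct of 2-pyrone, methyl 2-pyrone-3-carboxylate or methyl 2-pyrone-5-carboxylate, and an alkene that bears two or three groups on its double bond. The setting: electronic energy, ωB97M-V/def2-TZVP//B3LYP-D3(BJ)/def2-SVP, the gas phase; a barrier is measured from the minimum at the reactant end of the path. On the card the middle eight tenths of the barriers run from 37.2 kcal/mol to 40.1 kcal/mol, around a median of 38.5 kcal/mol. As an estimate for a member left out, the median of the others has a mean absolute error of 1.2 kcal/mol; for 93% of the members it lies within two kcal/mol. The estimate for this reaction is 38.5 kcal/mol: the median of the members beside it. The barrier that the calculation finds for this reaction is 37.1 kcal/mol. Against the card's middle eight tenths this barrier lies at the span's lower edge, within 0.1 kcal/mol of that end. 1.4 kcal/mol too high: so the estimate came out, a miss about as large as the card's mean error of 1.2 kcal/mol. At the saddle point, the card has C8-C9 between 1.77 Å and 1.85 Å in eight of ten reactions and estimates 1.81 Å; calculated: 1.79 Å; the card has C2-O6 between 2.11 Å and 2.23 Å in eight of ten reactions and estimates 2.17 Å; calculated: 2.22 Å.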